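Let me set the scene. The forecaster saw two drawn structures, the bonds that change, the method and the medium. It saw no energy and no geometry from the calculation. I start from the same place.

The reactant is `[H]/N=C(N)\[C:4](C)=[CH:5]\[NH:2]N=C`. I read the connections. N2 bears a hydrogen and is bonded to C5. C5 is double-bonded to C4. C4 carries a methyl group and the amidine carbon. On its other side N2 is bonded to the nitrogen of a methylene imine.

The product is `[H]/N=C(/N)[C@:4]1(C)[CH-:5][N@@H+:2]1N=C`. Now N2, C4 and C5 make a ring of three atoms. The new bond is N2-C4, which forms. In the drawing N2 has a formal positive charge and four neighbours. C5 has a formal negative charge. C4 has four single bonds.

What did the forecaster make of this? The forecaster reasoned that the lone pair of N2 would swing onto C4 and that the pi electrons would be pushed onto C5. It reasoned that neither charge would find support from its neighbours. The forecaster thought the amidine group would lose its conjugation once C4 turned tetrahedral. With no solvent around, the product should lie high above the reactant. The forecaster concluded that the transition state would look like the product and would come late. It expected N2-C4 to be inside bonding range there, somewhat beyond a ring bond. It expected the barrier to be set by the cost of separating the charges, closing the small ring and giving up the conjugation.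

Now the calculation. Geometry comes before energy. The saddle point has a single imaginary frequency of 578i cm-1, and the path has a single stage. The calculation gives N2-C4 at 1.79 Å at the transition state. At the far end it gives N2-C4 at 1.52 Å at the product end of the path.

How far along are the bonds? A convention comes in here: by bond order is meant the Wiberg bond order in the IAO basis, by charge the IAO charge. The calculation gives N2-C4 with a bond order of 0.54 at the transition state, and N2-C4 stands at 62% of its change in bond order. The other two ring bonds come out as C4-C5 with a bond order of 1.18 and N2-C5 with a bond order of 0.89.

Where does the charge go? On the carbon under attack the calculation gives a charge of -0.09 e on C4 at the reactant end of the path and then a charge of 0.17 e on C4 at the transition state. On the nitrogen it gives a charge of -0.16 e on N2 at the reactant end of the path and then a charge of -0.07 e on N2 at the transition state.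

Now I need energies, and their convention: barriers are counted from the minimum at the reactant end of the path; unless something else is named they are given in electronic energy, in the gas phase, at B3LYP-D3(BJ)/def2-SVP. How high is the climb? The calculation gives a barrier of 80.2 kcal/mol in electronic energy above the minimum at the reactant end of the path at B3LYP-D3(BJ)/def2-SVP in the gas phase. And the far side of the path? The calculation gives a reaction energy of 74.4 kcal/mol in electronic energy between the minima at the two ends of the path at B3LYP-D3(BJ)/def2-SVP in the gas phase.

I go through the items one at a time. On the forming bond: the blind forecast of 1.72 Å for N2-C4 at the transition state came out 0.07 Å too short, which counts as a hit. On the position of the saddle point: the blind forecast that the transition state would be late holds: this is a late transition state. On the barrier: the blind forecast of 48.0 kcal/mol for the barrier in electronic energy above the minimum at the reactant end of the path at B3LYP-D3(BJ)/def2-SVP in the gas phase came out 32.2 kcal/mol too low.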